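Start with the groups on the reacting atoms. In `COC(=O)[N-:4][N+:8](C)=[CH2:7]` a methoxycarbonyl group sits on N4, which carries the formal negative charge; the neighbouring N8 carries a methyl group and the formal positive charge, and C7 is a methylene end double-bonded to N8. In `O=C[CH:1]=[CH2:2]` a formyl group sits on C1, and C2 is the methylene end of the carbon-carbon double bond. The step as drawn: `COC(=O)[N-:4][N+:8](C)=[CH2:7].O=C[CH:1]=[CH2:2]>>COC(=O)[N:4]1[N:8](C)[CH2:7][CH2:2][C@@H:1]1C=O`. As drawn, from left to right, this step is a 1,3-dipolar cycloaddition of an azomethine imine to an alkene.

The azomethine imine brings a chain of three atoms, N4, N8 and C7, with the two formal charges on its nitrogens. The alkene brings two atoms, C1 and C2. Two bonds form: C7-C2 joins the two methylene ends, and N4-C1 joins the two atoms that carry the carbonyl-bearing groups, the methoxycarbonyl nitrogen and the formyl-bearing carbon. C7-N8 drops to a single bond, and C2-C1 drops to a single bond. The nitrogen-nitrogen link stays in place, and neither carbonyl group is among the bonds that change. New in `COC(=O)[N:4]1[C@@H:1](C=O)[CH2:2][CH2:7][N:8]1C` is a five-membered ring of N4, N8, C7, C2 and C1, with two adjacent nitrogens and three carbons. Both formal charges are gone. C7 and C2 are now ring methylene groups, and C1 bears a hydrogen and the formyl group and is a stereocentre as drawn. The transition state of this step is the endo one, with the formyl group s-cis to the C1-C2 double bond.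

Electronic energies in the gas phase, barriers from the complex of the two partners; both levels on geometries from B3LYP-D3(BJ)/def2-SVP. A complex of the two molecules lies 10.5 kcal/mol below them at B3LYP-D3(BJ)/def2-SVP, and the saddle point 5.7 kcal/mol below them: counted from the separated molecules the barrier would be negative, so the barriers here count from the complex. One caution: in a basis of this size each partner borrows the other's basis functions once the two are close, which lowers the complex and the transition state by a few kcal/mol against the separated molecules (basis-set superposition). At B3LYP-D3(BJ)/def2-SVP this step's barrier is 4.8 kcal/mol, at B3LYP-D3(BJ)/def2-TZVP 7.0 kcal/mol: a move by +2.2 kcal/mol. Of its class 133 steps are computed alike: for them that move has a median of +2.3 kcal/mol, and eight of ten lie between +1.6 kcal/mol and +2.9 kcal/mol: this step lies inside that span. For a next step of this class computed alike: add the class's median to the barrier at B3LYP-D3(BJ)/def2-SVP and allow for 0.7 kcal/mol: in eight of ten or more of these steps the sum lay that near the barrier at B3LYP-D3(BJ)/def2-TZVP. For this step too the sum came within the allowance: 7.1 kcal/mol, 0.1 kcal/mol from its barrier at B3LYP-D3(BJ)/def2-TZVP; taken as it is, the barrier at B3LYP-D3(BJ)/def2-SVP misses that at B3LYP-D3(BJ)/def2-TZVP by 2.2 kcal/mol; this step is one of the 133 steps counted.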